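The reactant `CS[C:6](=[S:9])[O:8][CH2:7][CH:5](C)C` carries a thiocarbonyl group at C6, flanked by a methylthio group and by the ester oxygen O8. O8 is bonded to the methylene carbon C7, and C7 to C5, which bears two methyl groups and the hydrogen H5. Counting H5, C5, C7, O8, C6 and S9 gives the ring of six reacting atoms at the transition state. Within it H5-S9 forms, H5-C5 breaks and C7-O8 breaks. C5-C7 rises to a double bond, O8-C6 rises to a double bond, and C6-S9 drops to a single bond. The products are `CSC(=O)S` and `C=C(C)C`.

The forecaster reasoned that the barrier would depend on how much the two breaking bonds must stretch before the new bonds repay the cost. It reasoned that the two methyl groups on C5 should stabilise positive charge building there (a mistaken premise, since in such eliminations positive charge builds on the carbon that loses the oxygen, here C7), and that the bond to H5 should be the weakest of its kind available. The forecaster judged sulfur to be a polarisable acceptor for hydrogen, and it expected a barrier under that of an ordinary ester pyrolysis. For the reaction energy the forecaster argued that exchanging two sigma bonds for a pi bond and a bond from sulfur to hydrogen would cost energy, and that the change from thiocarbonyl to carbonyl should largely compensate.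

A convention comes before any value: unless something else is named, an energy here is an electronic energy at M06-2X/def2-TZVP on geometries from B3LYP-D3(BJ)/def2-SVP in the gas phase, and a barrier is counted from the reactant at its lowest located minimum. For this saddle point the calculation gives a barrier of 46.7 kcal/mol in electronic energy above the reactant at its lowest located minimum at M06-2X/def2-TZVP//B3LYP-D3(BJ)/def2-SVP in the gas phase. On the height of the barrier, the blind forecast of 32.0 kcal/mol for the barrier in electronic energy above the reactant at its lowest located minimum at M06-2X/def2-TZVP//B3LYP-D3(BJ)/def2-SVP in the gas phase lies 14.7 kcal/mol under the calculated value. The balance between the two sides is a reaction energy of 11.4 kcal/mol in electronic energy between the separate, relaxed molecules of the two sides at M06-2X/def2-TZVP//B3LYP-D3(BJ)/def2-SVP in the gas phase. The blind forecast of 2.0 kcal/mol for the reaction energy in electronic energy between the separate, relaxed molecules of the two sides at M06-2X/def2-TZVP//B3LYP-D3(BJ)/def2-SVP in the gas phase lies 9.4 kcal/mol under the calculated value.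

The same saddle point can be quoted in other kinds of energy. With vibrational zero-point terms included one obtains a barrier of 42.2 kcal/mol in electronic energy with zero-point energy above the reactant at its lowest located minimum at M06-2X/def2-TZVP//B3LYP-D3(BJ)/def2-SVP in the gas phase. The enthalpy of activation is the difference in enthalpy between the transition state and the reactant, thermal contributions included. Here it amounts to a barrier of 42.4 kcal/mol in enthalpy above the reactant at its lowest located minimum at M06-2X/def2-TZVP//B3LYP-D3(BJ)/def2-SVP in the gas phase. The harmonic treatment yields a barrier of 41.8 kcal/mol in free energy (harmonic, 1 atm) above the reactant at its lowest located minimum at M06-2X/def2-TZVP//B3LYP-D3(BJ)/def2-SVP in the gas phase. In terms of the shift, going from electronic energy to free energy (harmonic, 1 atm) at B3LYP-D3(BJ)/def2-SVP in the gas phase lowers the barrier, counted from the reactant at its lowest located minimum, by 5.0 kcal/mol. Changing the standard state leaves a barrier of 41.8 kcal/mol in free energy (harmonic, 1 M) above the reactant at its lowest located minimum at M06-2X/def2-TZVP//B3LYP-D3(BJ)/def2-SVP in the gas phase.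

Next comes the level of theory on fixed geometries: the barrier in electronic energy above the reactant at its lowest located minimum in the gas phase, always with the saddle point and the minima on both sides as optimised at B3LYP-D3(BJ)/def2-SVP, comes to 39.4 kcal/mol at B3LYP-D3(BJ)/def2-SVP, 41.9 kcal/mol at PBE0-D3(BJ)/def2-SVP, 45.2 kcal/mol at ωB97X-D/def2-SVP and 46.7 kcal/mol at M06-2X/def2-TZVP. Expressed as shifts, in electronic energy in the gas phase, the change from B3LYP-D3(BJ)/def2-SVP to PBE0-D3(BJ)/def2-SVP//B3LYP-D3(BJ)/def2-SVP raises the barrier, counted from the reactant at its lowest located minimum, by 2.5 kcal/mol. Likewise, in electronic energy in the gas phase, the change from B3LYP-D3(BJ)/def2-SVP to ωB97X-D/def2-SVP//B3LYP-D3(BJ)/def2-SVP raises the barrier, counted from the reactant at its lowest located minimum, by 5.8 kcal/mol. Returning to the free energy, the alternative handling of low modes gives a barrier of 41.9 kcal/mol in free energy (low modes after Grimme, 1 atm) above the reactant at its lowest located minimum at M06-2X/def2-TZVP//B3LYP-D3(BJ)/def2-SVP in the gas phase.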